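Start with what the drawing shows: `[CH2:6]=[N+:9]=[N-:3].C/[CH:4]=[N:2]/c1ccc(F)cc1>>C[C@@H:4]1[CH2:6][N:9]=[N:3][N:2]1c1ccc(F)cc1`. On the left, C6 is a methylene end with two hydrogens and nothing else, joined to N9, which bears a formal positive charge. N9 is joined to the terminal N3, which bears a formal negative charge and carries no group at all. In the other molecule, C4 carries a methyl group and one hydrogen, and N2, across the double bond from it, carries a phenyl ring with fluorine on it. Two bonds form, C6-C4 and N3-N2. C6-N9 drops to a single bond, and C4-N2 drops to a single bond. The product is a ring of five atoms, with the methyl group on C4 and the aryl ring on N2. The step drawn here, read from left to right, is a 1,3-dipolar cycloaddition of a diazo compound to an imine.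

What has to be known about this step? How high does its saddle point lie, counted from what, and by which method? One figure can hardly be trusted until each of these has an answer. Before any number, the terms: what follows is electronic energy at ωB97M-V/def2-TZVP on geometries from B3LYP-D3(BJ)/def2-SVP in the gas phase wherever nothing else is named, with each barrier counted from the separated molecules. On those terms the calculation arrives at a barrier of 17.2 kcal/mol in electronic energy above the separated molecules at ωB97M-V/def2-TZVP//B3LYP-D3(BJ)/def2-SVP in the gas phase.

A sceptic asks next about that zero. Two molecules kept apart are one starting point, and the complex of the two partners, the minimum at the reactant end of the path, is another. The same saddle point carries a barrier of 21.5 kcal/mol in electronic energy above the complex of the two partners at ωB97M-V/def2-TZVP//B3LYP-D3(BJ)/def2-SVP in the gas phase. How far apart do the two zeros lie at the level that produced the geometries? Counted from the complex of the two partners the barrier in electronic energy at B3LYP-D3(BJ)/def2-SVP in the gas phase is 6.1 kcal/mol higher than counted from the separated molecules. One caution: in a basis of this size each partner borrows the other's basis functions once the two are close, which lowers the complex and the transition state by a few kcal/mol against the separated molecules (basis-set superposition).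

What happens to the figure when the structures stay fixed and only the method changes? Keeping the structures of the saddle point and of the minima on both sides as B3LYP-D3(BJ)/def2-SVP gave them, the barrier in electronic energy above the separated molecules in the gas phase is 13.9 kcal/mol at B3LYP-D3(BJ)/def2-SVP, 18.9 kcal/mol at B3LYP/6-31G(d), 15.9 kcal/mol at M06-2X/6-311+G(d,p), 18.7 kcal/mol at ωB97X-D/def2-TZVP and 17.2 kcal/mol at ωB97M-V/def2-TZVP. Each of these can be held against the level that made the geometries, one at a time. First, set against B3LYP-D3(BJ)/def2-SVP, B3LYP/6-31G(d)//B3LYP-D3(BJ)/def2-SVP raises the barrier, counted from the separated molecules, by 5.0 kcal/mol, both in electronic energy in the gas phase. Next, set against B3LYP-D3(BJ)/def2-SVP, M06-2X/6-311+G(d,p)//B3LYP-D3(BJ)/def2-SVP raises the barrier, counted from the separated molecules, by 2.0 kcal/mol, both in electronic energy in the gas phase. Then, set against B3LYP-D3(BJ)/def2-SVP, ωB97X-D/def2-TZVP//B3LYP-D3(BJ)/def2-SVP raises the barrier, counted from the separated molecules, by 4.8 kcal/mol, both in electronic energy in the gas phase.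

One question about the surroundings of the molecules remains: what does a continuum around them do to the count? Going from the gas phase to a conductor-like polarizable continuum model of acetonitrile at B3LYP-D3(BJ)/def2-SVP, in electronic energy, lowers the barrier, counted from the separated molecules, by 1.5 kcal/mol. With a second model of that same solvent, going from the gas phase to the SMD (solvation model based on density) continuum model of acetonitrile at B3LYP-D3(BJ)/def2-SVP, in electronic energy, lowers the barrier, counted from the separated molecules, by 2.5 kcal/mol. Now the other solvent, in the same two models. Going from the gas phase to a conductor-like polarizable continuum model of toluene at B3LYP-D3(BJ)/def2-SVP, in electronic energy, moves the barrier, counted from the separated molecules, by 0.6 kcal/mol, which counts as about the same. Likewise, going from the gas phase to the SMD (solvation model based on density) continuum model of toluene at B3LYP-D3(BJ)/def2-SVP, in electronic energy, moves the barrier, counted from the separated molecules, by 0.9 kcal/mol, which counts as about the same.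

And where does the step lead, once the ring has closed? The path has a reaction energy in electronic energy between the minima at the two ends of the path at B3LYP-D3(BJ)/def2-SVP in the gas phase that comes to -20.1 kcal/mol. It also has a reaction energy in electronic energy between the minima at the two ends of the path at ωB97M-V/def2-TZVP//B3LYP-D3(BJ)/def2-SVP in the gas phase that comes to -23.1 kcal/mol.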